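Start with what the drawing of `[CH2:6]=[N:4][CH:3](C)C` shows. C3 carries two methyl groups, the hydrogen H3 and a single bond to N4. N4 is doubly bonded to C6, a terminal methylene carbon, and H6 is one of the hydrogens on it. The two hydrogens that matter thus sit on the two carbons flanking the nitrogen.

The labelled step is `C[CH:3](C)[N:4]=[CH2:6]>>C[C:3](C)=[N+:4]=[CH-:6].[H][H]`. C3-H3 breaks and C6-H6 breaks, and the new bond H6-H3 forms, so that dihydrogen `[H][H]` leaves the molecule. C3-N4 rises to a double bond. What remains is `[CH-:6]=[N+:4]=[C:3](C)C`, drawn with a positive formal charge on N4, a negative one on C6, and double bonds from the nitrogen to both carbon neighbours. The two methyl groups on C3 stay where they were.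

For somebody who wants to know whether this loss of dihydrogen is within reach, two things are open. How high is the barrier? And how far does the answer depend on the level named beside it?

A word on conventions comes here: what follows is electronic energy at B3LYP-D3(BJ)/def2-SVP in the gas phase wherever nothing else is named, with each barrier counted from the minimum at the reactant end of the path. The saddle point and the minima on either side of it were optimised there, and every other level is a single point on those structures.

For the geometry's own level the calculation finds a 69.4 kcal/mol barrier in electronic energy above the minimum at the reactant end of the path at B3LYP-D3(BJ)/def2-SVP in the gas phase. The accompanying energy balance is a reaction energy in electronic energy between the minima at the two ends of the path at B3LYP-D3(BJ)/def2-SVP in the gas phase that comes to 54.5 kcal/mol.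

Next comes the same level with the dispersion term taken out, which yields a 70.9 kcal/mol barrier in electronic energy above the minimum at the reactant end of the path at B3LYP/def2-SVP//B3LYP-D3(BJ)/def2-SVP in the gas phase. Put as a shift, at B3LYP-D3(BJ)/def2-SVP, in electronic energy, the D3(BJ) dispersion term lowers the barrier, counted from the minimum at the reactant end of the path, by 1.4 kcal/mol.

Then the two levels with the triple-zeta basis set. One of them returns a 77.0 kcal/mol barrier in electronic energy above the minimum at the reactant end of the path at M06-2X/def2-TZVP//B3LYP-D3(BJ)/def2-SVP in the gas phase. Against the geometry's own level, in electronic energy in the gas phase, the change from B3LYP-D3(BJ)/def2-SVP to M06-2X/def2-TZVP//B3LYP-D3(BJ)/def2-SVP raises the barrier, counted from the minimum at the reactant end of the path, by 7.5 kcal/mol. Its energy balance is a reaction energy in electronic energy between the minima at the two ends of the path at M06-2X/def2-TZVP//B3LYP-D3(BJ)/def2-SVP in the gas phase that comes to 57.7 kcal/mol.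

The other one has a 76.8 kcal/mol barrier in electronic energy above the minimum at the reactant end of the path at ωB97M-V/def2-TZVP//B3LYP-D3(BJ)/def2-SVP in the gas phase. With it goes a reaction energy in electronic energy between the minima at the two ends of the path at ωB97M-V/def2-TZVP//B3LYP-D3(BJ)/def2-SVP in the gas phase that comes to 59.9 kcal/mol. As for the shift, in electronic energy in the gas phase, the change from B3LYP-D3(BJ)/def2-SVP to ωB97M-V/def2-TZVP//B3LYP-D3(BJ)/def2-SVP raises the barrier, counted from the minimum at the reactant end of the path, by 7.3 kcal/mol.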